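Let us put the reaction on the board and read it from left to right: `C[C:1]#[N:3].O=[c:2]1[c:8](=O)[nH:4]1>>C/[C:1](=[N:3]/[H])[C:2](=O)[N:4]=[C:8]=O`. The forecaster pictured an opening of the small ring by the nitrile: C1 would bond to C2, C2-C8 would break, and H4 would pass from N4 to N3. The forecaster reasoned that the proton transfer and the carbon-carbon bond formation would support each other. The forecaster expected a strongly downhill step from a small ring with two carbonyl groups, and it reasoned that this driving force would speak against a late transition state. It thought of a nitrile as a weak nucleophile. The two carbonyl groups should make C2 electrophilic, and the attacking carbon would still have to come in fairly close. The forecaster inferred a figure for the barrier from these points. The forecaster expected the forming C2-C1 bond to be still long at the saddle point. It expected the proton to stand between N4 and N3, with N3-H4 partly made. The forecaster judged that these two features would balance, and that the transition state would be central.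

Now we leave the forecast and go through the drawing ourselves. Partner A is `O=[c:2]1[nH:4][c:8]1=O`, which bears C2, N4, H4 and C8, and partner B is `C[C:1]#[N:3]`, which bears C1 and N3. Partner A is a three-membered ring of C2, C8 and N4; each of the two carbons carries a carbonyl oxygen, and N4 carries H4. Partner B has C1 triple-bonded to N3, with a methyl group on C1. On the product side we draw C1-N3 as a double bond and N4-C8 as a double bond of the isocyanate. The reacting atoms form a ring of six atoms at the transition state: C2, C1, N3, H4, N4 and C8.

We begin with the geometry. The calculation locates the saddle point with a single imaginary frequency of 1157i cm-1. Where does the proton stand there? On the donor side, the departing proton starts from an N4-H4 distance of 1.04 Å at the reactant end of the path and reaches an N4-H4 distance of 1.45 Å at the transition state. For the bond that receives it, the calculation has an N3-H4 distance of 1.03 Å at the product end of the path and an N3-H4 distance of 1.17 Å at the transition state. The forecast of 1.35 Å for N3-H4 came out 0.18 Å too long.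

What about the new carbon-carbon bond? The optimised structures give a C2-C1 distance of 1.52 Å at the product end of the path and a C2-C1 distance of 2.38 Å at the transition state. The forecast of 2.05 Å for C2-C1 came out 0.33 Å too short. The ring bond that opens goes from a C2-C8 distance of 1.49 Å at the reactant end of the path to a C2-C8 distance of 1.84 Å at the transition state.

Lengths alone leave us short of a measure of progress, so we turn to bond orders. For this question, by bond order is meant the Wiberg bond order in the IAO basis, by charge the IAO charge, at B3LYP-D3(BJ)/def2-SVP. On the proton's two bonds, N3-H4 has made 62% of its change in bond order at the transition state, and N4-H4 has made 66% of its change in bond order. On the two carbon skeleton bonds, C2-C1 has made 24% of its change in bond order, and C2-C8 has made 51% of its change in bond order. On average the four forming and breaking bonds stand at 51% of their change in bond order. The blind forecast that the transition state would be central holds: the saddle point is central.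

What else can we write beside that? Along the path the bonds change in one stage. N3-H4 is further along than C2-C1 at the transition state. In the motion across the saddle point, of the stretching of the four forming and breaking bonds in the imaginary mode, N4-H4 makes up 44%. The two bonds that stay in place show an N4-C8 bond order of 1.29 at the transition state and a C1-N3 bond order of 2.38. Between the molecules, partner A has given up 0.03 e of charge at the transition state, and partner B has taken up 0.03 e of charge at the transition state.

That leaves the cost, so we write down the convention for it: energies are given in electronic energy at ωB97M-V/def2-TZVP//B3LYP-D3(BJ)/def2-SVP in the gas phase, unless something else is named, and a barrier is counted from the separated molecules. We split the climb into its parts. The ring of partner A demands 79.0 kcal/mol of electronic energy to distort partner A into its transition-state shape at B3LYP-D3(BJ)/def2-SVP in the gas phase. The nitrile asks for 6.8 kcal/mol of electronic energy to distort partner B into its transition-state shape at B3LYP-D3(BJ)/def2-SVP in the gas phase. Once both stand in their distorted shapes, the calculation gives an electronic interaction energy of -27.0 kcal/mol between the two distorted partners at the transition state at B3LYP-D3(BJ)/def2-SVP in the gas phase. The 79.0 kcal/mol of electronic energy to distort partner A, the 6.8 kcal/mol of electronic energy to distort partner B and the electronic interaction energy of -27.0 kcal/mol between them add up to the barrier of 58.8 kcal/mol in electronic energy above the separated molecules at B3LYP-D3(BJ)/def2-SVP in the gas phase.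

The number we came for is a barrier of 73.0 kcal/mol in electronic energy above the separated molecules at ωB97M-V/def2-TZVP//B3LYP-D3(BJ)/def2-SVP in the gas phase. The blind forecast of 29.0 kcal/mol for the barrier in electronic energy above the separated molecules at ωB97M-V/def2-TZVP//B3LYP-D3(BJ)/def2-SVP in the gas phase came out 44.0 kcal/mol too low.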